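The isopropoxy member: `[N-:9]=[N+:5]=[O:7].CC(C)O[CH:6]=[C:3](C)C>>CC(C)O[C@H:6]1[N:9]=[N:5][O:7][C:3]1(C)C`. The ethoxycarbonyl member: `[N-:9]=[N+:5]=[O:7].CCOC(=O)[CH:6]=[C:3](C)C>>CCOC(=O)[C@H:6]1[N:9]=[N:5][O:7][C:3]1(C)C`. As drawn, from left to right, either reaction is a 1,3-dipolar cycloaddition of nitrous oxide to an alkene.

Same in both members: one partner is nitrous oxide, drawn as the three-atom chain N9, N5, O7, with the negative charge on N9 and the positive charge on N5. The other partner is an alkene with its double bond between C3 and C6. C3 carries two methyl groups; C6 carries one hydrogen and the group that varies. Two bonds form in each member: O7-C3 and N9-C6. Oxygen O7 therefore ends up on the carbon with the two methyl groups, and N9 on the carbon with the hydrogen. No bond is drawn as breaking outright. C3-C6 drops to a single bond, and O7-N5 drops to a single bond. N9-N5 is drawn double on both sides.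

Now the one change. In the isopropoxy member, the group on C6 is attached through its ether oxygen. In the ethoxycarbonyl member, it is an ester group attached through its carbonyl carbon. Either way, the group sits directly on C6, a reacting atom that takes one of the two new bonds. Each product is a five-membered ring running C6, N9, N5, O7, C3 and back to C6. C3 keeps its two methyl groups, and C6 keeps its hydrogen and the varied group.

Each structure is the one optimised in the gas phase, and the solvent model is laid on it by a single point; electronic energy and the level B3LYP-D3(BJ)/def2-SVP hold for every barrier here; gaps of 1.0 kcal/mol or less are left uncalled; a barrier means, for both members, the height above the separated molecules. In the gas phase, the isopropoxy member has a barrier of 23.2 kcal/mol and the ethoxycarbonyl member one of 24.0 kcal/mol: the two lie 0.8 kcal/mol apart, too close to call. In a conductor-like polarizable continuum model of acetonitrile the barrier is 23.2 kcal/mol for the isopropoxy member and 24.5 kcal/mol for the ethoxycarbonyl member; the isopropoxy member's is the lower by 1.3 kcal/mol. The isopropoxy member's barrier moves by 0.0 kcal/mol from the gas phase to the conductor-like model of acetonitrile, the ethoxycarbonyl member's by +0.5 kcal/mol; the gap between the two, counted as the ethoxycarbonyl member's barrier less the isopropoxy member's, changes from +0.8 kcal/mol to +1.3 kcal/mol, by 0.5 kcal/mol. For the 107 pairs counted in this class, which 124 reactions make up, the median size of a barrier's move is 0.4 kcal/mol, that of a gap's move 0.5 kcal/mol; 1.0 kcal/mol or less holds for eight of ten gaps; 56 of the pairs have a gap that is called in the gas phase: in the conductor-like model of acetonitrile the order is kept in 54 of these, turned round in none and too close to call in 2; this pair is among those counted. As for a further pair of this class, what the gap is in the gas phase serves as the estimate in the conductor-like model of acetonitrile, and 1.0 kcal/mol is what eight of ten keep within; a single barrier moves no further here than a gap: 0.4 kcal/mol in the median against 0.5 kcal/mol; none of these numbers says how accurate the continuum model is. Worked on this pair: a move of 0.5 kcal/mol, within the 1.0 kcal/mol that eight of ten keep; and an order that cannot be called in the gas phase is called in the conductor-like model of acetonitrile: the lower barrier is the isopropoxy member's.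

How often such an estimate holds was counted on some computed cases of the class; for further cases it may hold less often.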